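`CC(=O)c1ccc([C@@H:5]2[CH2:7][C:2](C(F)(F)F)=[N:3]2)cc1`

I read the drawing. C5 carries a hydrogen and an aryl ring that bears an acetyl group para to C5, C2 carries the trifluoromethyl group, and C7 is a bare methylene between C5 and C2. N3 carries nothing beyond its two ring neighbours. Here is the reaction: `CC(=O)c1ccc([C@@H:5]2[CH2:7][C:2](C(F)(F)F)=[N:3]2)cc1>>CC(=O)c1ccc(/[CH:5]=[N:3]/[C:2](C(F)(F)F)=[CH2:7])cc1`. The reactant holds a four-membered ring, and the product keeps only the aryl ring.

As drawn, from left to right, this step is a four-electron ring opening of a 1-azetine.

Now the bookkeeping. C7-C5 breaks. C7-C2 rises to a double bond. N3-C5 rises to a double bond. C2-N3 drops to a single bond. So C5 ends double-bonded to N3, and C7 ends double-bonded to C2.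

I write down what stays open. How long is C7-C5 at the transition state? How far have the other bonds come by then? Does charge pile onto C7 or onto C5 as that bond opens? Where does the saddle point lie between the two ends? How high is the barrier, and where does the step end?

I start with the one bond that breaks. The calculation traces a C7-C5 distance of 1.57 Å at the reactant end of the path and a C7-C5 distance of 2.10 Å at the transition state.

Next, the bonding. For this reading, bond orders are Wiberg bond orders in the IAO basis and charges are IAO charges, at B3LYP-D3(BJ)/def2-SVP. C7-C5 has made 45% of its change in bond order at the transition state. The optimised saddle point has a bond order of 0.56 for C7-C5. The pair of bonds that ends up double carries a bond order of 1.28 for C7-C2 and a bond order of 1.25 for N3-C5. The bond that ends up single carries a bond order of 1.60 for C2-N3.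

Now the charge question. On the methylene I read a charge of -0.29 e on C7 at the reactant end of the path and a charge of -0.34 e on C7 at the transition state. On the aryl-bearing carbon I read a charge of 0.02 e on C5 at the reactant end of the path and a charge of 0.04 e on C5 at the transition state.

Where on the path am I? The saddle point is central. Do the bonds change in one go or in separate stretches of the path? Along the path the bonds change in one stage.

Time for the energies. For these, unless something else is named, an energy here is a free energy (harmonic, 1 atm) at B3LYP-D3(BJ)/def2-TZVP on geometries from B3LYP-D3(BJ)/def2-SVP in the gas phase, and a barrier is counted from the reactant at its lowest located minimum. How high is the climb? The calculation gives a barrier in free energy (harmonic, 1 atm) above the reactant at its lowest located minimum at B3LYP-D3(BJ)/def2-TZVP//B3LYP-D3(BJ)/def2-SVP in the gas phase that comes to 23.3 kcal/mol. And where does the step end? It ends at a reaction energy of -14.6 kcal/mol in free energy (harmonic, 1 atm) between the separate, relaxed molecules of the two sides at B3LYP-D3(BJ)/def2-TZVP//B3LYP-D3(BJ)/def2-SVP in the gas phase. For steps of this kind the more reliable ωB97M-V/def2-TZVP puts the reaction energy about 7 kcal/mol higher than B3LYP-D3(BJ)/def2-TZVP does, which would make it about -8 kcal/mol in free energy for this step. On the same geometries ωB97M-V/def2-TZVP puts this step's barrier 5.5 kcal/mol higher than B3LYP-D3(BJ)/def2-TZVP does.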